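The question is how far along its path the saddle point of this step lies, and where that position stands among the steps of its class.

At the reactant end of the path, before any bond has started to change, a single molecule is present: `COC(OC)C1=C(Cl)CS(=O)(=O)C1`. With labels on the reacting atoms, the whole reaction as drawn is `COC(OC)[C:2]1=[C:8](Cl)[CH2:7][S:3](=O)(=O)[CH2:5]1>>COC(OC)[C:2]([C:8](Cl)=[CH2:7])=[CH2:5].O=[S:3]=O`. As drawn, from left to right, this step is a cheletropic loss of sulfur dioxide from a 3-sulfolene to a diene.

The reactant is a ring of five atoms, four carbons and one sulfur. Going round it, C2 carries a double bond to C8, C8 is joined to the methylene carbon C7, C7 to the sulfur S3, S3 to the methylene carbon C5, and C5 back to C2. The sulfur S3 also carries two oxygen atoms, each drawn with a double bond.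

The substituents stand on the two alkene carbons. C8 bears a chlorine atom. C2 bears a dimethoxymethyl group, a carbon with one hydrogen and two methoxy groups. C7 and C5 each carry two hydrogens and nothing else, so the two carbons bonded to sulfur are alike as drawn, while their neighbours differ: C7 has the chlorine-bearing carbon beside it, and C5 has the carbon with the dimethoxymethyl group.

Now the bonds. Two bonds break, C7-S3 and C5-S3, and both belong to the same sulfur atom. Once both are gone, S3 leaves the ring with its two oxygens as sulfur dioxide, `O=S=O`. The four carbons left behind form an open chain, the diene `[CH2:7]=[C:8](Cl)[C:2](=[CH2:5])C(OC)OC`. In this chain C7-C8 rises to a double bond and C2-C5 rises to a double bond, while C8-C2 drops to a single bond. C7 and C5 thus become the two methylene ends of the diene. The chlorine atom stays on C8 and the dimethoxymethyl group stays on C2, and neither group changes its own connections as drawn. Every change in the drawing therefore lies within the ring of the reactant.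

A bond's progress is the share made of its change in Wiberg bond order from end to end of the path; the energies, electronic, in the gas phase, at B3LYP-D3(BJ)/def2-SVP, count from the minimum at the reactant end of the path. 20.6 kcal/mol up to the saddle point, +2.4 kcal/mol from end to end of the path. At the saddle point C7-S3 measures 2.21 Å (bond order 0.40) and C5-S3 measures 2.41 Å (bond order 0.30). At the saddle point the two breaking bonds have come 54% of their way on the mean; its class, 408 steps computed alike, has a median of 54%, with eight of ten from 50% to 58%: this step lies inside that span. Cut in two at their median reaction energy, +1.1 kcal/mol, these steps stand so: the half with the lower reaction energies has its saddle points at a median of 54%, the other half at 55%: within a point of each other: in this class the two halves do not part; this step is of the half with the higher reaction energies. Its class beside two others computed alike, in the order of their median reaction energies; each gives that median and the median of how far the bonds have come at the saddle points: an addition of a singlet carbene to an alkyne (a cyclopropene forms), 45 steps: -66.8 kcal/mol, 26%; a propargyl Claisen-type [3,3]-sigmatropic rearrangement to an allene, 120 steps: -24.9 kcal/mol, 38%; this step's class, 408 steps: +1.1 kcal/mol, 54%. A next step of this step's class has 4 points to allow for around the class's median: eight of ten or more of its steps keep within that. A basis as small as def2-SVP describes oxidised sulfur poorly. With the geometries unchanged, a better level, ωB97M-V/def2-TZVP, gives this step a barrier of 34.7 kcal/mol and a reaction energy of +14.8 kcal/mol. At ωB97M-V/def2-TZVP the median reaction energy for this step's class would be about +14 kcal/mol in place of +1.1 kcal/mol.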